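The forecaster had only the drawn structures, the list of bonds that change, and the method to be used. It had no energy, no distance and no bond order from the calculation. The starting material is `CC(=O)N(C)C(N)=O`, and it falls apart into `CN=C=O` and `CC(N)=O`. With the reacting atoms marked, the step is `C[C:9](=O)[N:8](C)[C:1](=O)[NH2:4]>>C[N:8]=[C:1]=O.C[C:9](=O)[NH2:4]`. Read off the drawing, the acetyl carbon C9 and the urea carbon C1 both hang on the methylated nitrogen N8, and the amino nitrogen N4 sits on C1. In the products N4 is bonded to C9, so the acetyl group has moved from one nitrogen to the other. C9-N4 forms, N8-C9 breaks and C1-N4 breaks. The four atoms N4, C9, N8 and C1 make up a ring of four at the transition state.

The forecaster reasoned that the lone pair of N4 would attack C9 and make that carbon roughly tetrahedral. It thought that the cost would be set by the four-membered arrangement, with an attack at a very acute angle while two ring bonds are being cut. The forecaster argued that no second molecule and no proton shuttle would be at hand to ease any build-up of charge. It reasoned that an acyl shift should be somewhat easier than a hydrogen shift of the same ring type, since a carbonyl carbon was thought to accept a nucleophile readily. From these points it guessed its barrier.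

On geometry, the forecaster expected both breaking bonds to be stretched but still held. It expected C1-N4 to be the longer of the two, since C1 should already be bending toward the shape of the isocyanate. The forecaster reasoned that N8-C9 would stay shorter because the tetrahedral carbon should still hold on to the leaving nitrogen. It judged that bond making and bond breaking would be in balance, so the transition state should be central.

Now to the calculation, beginning with the geometry of the saddle point. The calculation gives lengths of 1.61 Å for C9-N4 and 1.97 Å for N8-C9 and 1.58 Å for C1-N4 at the transition state. For reference, the calculation gives an N8-C9 distance of 1.39 Å at the reactant end of the path and a C1-N4 distance of 1.35 Å. Between the two breaking bonds, N8-C9 at the transition state, 1.97 Å, is longer than C1-N4, 1.58 Å. A word on definitions: bond orders are Wiberg bond orders in the IAO basis and charges are IAO charges. By that measure, N8-C9 has covered 69% of the way to its product bond order at the transition state, while C1-N4 has covered 42% of the way to its product bond order. For the ring as a whole, on average the three forming and breaking bonds stand at 57% of their change in bond order. The calculation finds a single imaginary frequency of 249i cm-1, and within that motion N8-C9 makes up 67% of the stretching of the three forming and breaking bonds in the imaginary mode.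

The energy comes next, and its convention is this: what follows is electronic energy at B3LYP-D3(BJ)/def2-SVP in the gas phase wherever nothing else is named, with each barrier counted from the minimum at the reactant end of the path. The calculation gives a barrier of 53.4 kcal/mol in electronic energy above the minimum at the reactant end of the path at B3LYP-D3(BJ)/def2-SVP in the gas phase. For the whole step it gives a reaction energy of 17.6 kcal/mol in electronic energy between the minima at the two ends of the path at B3LYP-D3(BJ)/def2-SVP in the gas phase.

The verdicts go item by item. On the height of the climb, the blind forecast of 41.0 kcal/mol for the barrier in electronic energy above the minimum at the reactant end of the path at B3LYP-D3(BJ)/def2-SVP in the gas phase came out 12.4 kcal/mol too low. On the bond from the acetyl carbon to the leaving nitrogen, the blind forecast of 1.75 Å for N8-C9 at the transition state came out 0.22 Å too short. On the bond from the urea carbon to the amino nitrogen, the forecast of 1.85 Å for C1-N4 came out 0.27 Å too long. On where the saddle point lies along the path, the blind forecast that the transition state would be central holds: the saddle point is central.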